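Question: in the step `[H]/N=[CH:3]/[O:1][CH2:5][O:8]C>>[O:1]=[CH2:5].[H]/N=[CH:3]/[O:8]C`, which bonds change, and where does the barrier of this step stand among the steps of its class?

The bond to be made is C3-O8, and the bonds to be broken are C3-O1 and C5-O8. By its class are meant the steps of two public data sets, computed anew, that share its pattern of bonds formed, broken and changed in order between the same elements.

The reactant `[H]/N=[CH:3]/[O:1][CH2:5][O:8]C` is an open chain of six heavy atoms: nitrogen, C3, O1, C5, O8 and a methyl carbon. It is neutral and carries no ring and no formal charge. C3 is the carbon of a carbon-nitrogen double bond; it bears one hydrogen, and the nitrogen bears one hydrogen as well. O1 is the single link from C3 to the methylene carbon C5, which bears two hydrogens. C5 is bonded to both O1 and O8, and O8 bears the methyl group at the end of the chain. Along the chain, O1 and C5 stand between C3 and O8.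

The reacting atoms are C3, O1, C5 and O8, and at the saddle point they form a ring of four atoms. The carbon-nitrogen double bond, the N-H bond, the hydrogen on C3, the two hydrogens on C5 and the methyl group on O8 stand outside the bonds that change. No hydrogen changes its atom in this step, and no atom enters from outside: one molecule gives two.

C5-O1 rises to a double bond, and with its two hydrogens C5 is now the carbon of formaldehyde, `C=O`. C3-O8 is the new bond of the other product, `[H]/N=[CH:3]/[O:8]C`, in which C3 keeps the nitrogen and its own hydrogen and now bears O8 with its methyl group.

On geometries from B3LYP-D3(BJ)/def2-SVP throughout: electronic energies in the gas phase, with barriers from the minimum at the reactant end of the path.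

This step's barrier is 62.8 kcal/mol at B3LYP/def2-SVP and 61.6 kcal/mol at B3LYP-D3(BJ)/def2-SVP: it moves by -1.2 kcal/mol.

Over 112 steps of the class, computed alike, that change has a median of -0.7 kcal/mol; its middle eight tenths run from -1.5 kcal/mol to -0.1 kcal/mol: this step lies inside that span.

A next step of this class computed alike: its barrier at B3LYP/def2-SVP plus the class's median, give or take 0.8 kcal/mol, is what to expect at B3LYP-D3(BJ)/def2-SVP: it held in eight of ten or more of these steps.

For this step the sum is 62.1 kcal/mol and the barrier at B3LYP-D3(BJ)/def2-SVP 61.6 kcal/mol: 0.5 kcal/mol apart, within the allowance; without the median added the miss is 1.2 kcal/mol; this step is itself among the 112 steps counted.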